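The two reactants are `O[C:7](O)=[O:3]` and `C[CH:2]=[CH2:5]`. In the first, C7 carries two hydroxyl groups and is drawn with a double bond to O3. In the second, C2 carries a methyl group and one hydrogen, and its neighbour C5 is an unsubstituted methylene end. The product, `C[CH:2]1[C:7](O)(O)[O:3][CH2:5]1`, is a ring of four atoms made up of C2, C7, O3 and C5. Two bonds are needed for it. C2-C7 forms between the methyl-bearing carbon and the carbon with the two hydroxyl groups. C5-O3 forms between the methylene end and the oxygen. In the same comparison of reactant and product, C2-C5 drops to a single bond. C7-O3 drops to a single bond as well. The four reacting atoms also make up a ring of four at the saddle point.

What would one expect from the structures alone? The forecaster reasoned that a four-centre closure of two double bonds has no well-overlapped arrangement open to it, so that the barrier should be high and the two new bonds should be unequally developed. The forecaster argued that the lone pairs of the two hydroxyl groups feed into the carbonyl and should blunt the electrophilic character of C7, which would hold back the carbon-carbon bond and would add to the barrier. The forecaster held that positive charge on the alkene would be borne best by the methyl-bearing C2. On that reasoning it expected C5-O3 to be the further developed bond at the saddle point. It also expected a forming carbon-oxygen bond to be intrinsically shorter than a forming carbon-carbon bond, so that C2-C7 should still be the longer contact of the two.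

How long are the two contacts at the saddle point? The optimised geometry has C2-C7 at 1.96 Å and C5-O3 at 1.98 Å at the transition state. For the carbon-carbon contact, the forecast of 2.15 Å for C2-C7 came out 0.19 Å too long. For the carbon-oxygen contact, the forecast of 1.95 Å for C5-O3 came out 0.03 Å too short, which counts as a hit.

How far has each bond come? A word on definitions: charges are IAO charges and bond orders are Wiberg bond orders in the IAO basis, at B3LYP-D3(BJ)/def2-SVP on the data set's geometries. The calculation gives a C2-C7 bond order of 0.42 at the transition state and a C5-O3 bond order of 0.34. Set against the change between reactant and product, C2-C7 has made 45% of its change in bond order, and C5-O3 has made 36% of its change in bond order. The blind forecast that C5-O3 would be further along than C2-C7 at the transition state has the numbers leaning against it: they put C2-C7 ahead, though not by enough on every measure for a firm call. The two former double bonds appear in the calculation with a C2-C5 bond order of 1.28 at the transition state and a C7-O3 bond order of 1.23. Where does the charge sit in the ring? The calculation finds C7 with a charge of 0.67 e and O3 with a charge of -0.59 e, and on the alkene side C2 with a charge of -0.27 e and C5 with a charge of -0.04 e. On the position of the saddle point between the two sides, on average the two forming bonds stand at 41% of their change in bond order, and this is a central transition state.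

Only now does the question of height arise. As a convention, what follows is electronic energy at B3LYP-D3/TZVP in the gas phase wherever nothing else is named, with each barrier counted from the separate reactants, each as the data set optimised it on its own. The energies are the RGD1 data set's own, at B3LYP-D3/TZVP; the set assigned the saddle point to this reaction with a trained classifier and reports no path followed from it at a DFT level; bond orders and charges are ours, at B3LYP-D3(BJ)/def2-SVP on the data set's geometries. For the closure of the ring the calculation gives a barrier of 52.0 kcal/mol in electronic energy at B3LYP-D3/TZVP in the gas phase (above the separate reactants, each as the data set optimised it on its own). On that number, the blind forecast of 48.0 kcal/mol for the barrier in electronic energy at B3LYP-D3/TZVP in the gas phase (above the separate reactants, each as the data set optimised it on its own) came out 4.0 kcal/mol too low. How do the two sides compare? The calculation gives a reaction energy of 3.8 kcal/mol in electronic energy at B3LYP-D3/TZVP in the gas phase (between the molecules of the two sides, each as the data set optimised it on its own). For the opening of the ring back to the two reactants the calculation gives a reverse barrier of 48.1 kcal/mol in electronic energy at B3LYP-D3/TZVP in the gas phase (above the product as the data set optimised it on its own). A second calculation, at the more reliable ωB97M-V/def2-TZVP//B3LYP-D3(BJ)/def2-SVP and with each molecule at its lowest located minimum, gives this step a forward barrier of 63.8 kcal/mol.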